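`CC[C:7]([S:5][CH2:2][CH:9]=[CH2:1])=[CH2:8]`

Let us draw the ring in which the bonds change: C1, C9, C2, S5, C7, C8, and back to C1. At the saddle point these reacting atoms form a ring of six atoms, in a chair shape. The starting molecule is `CC[C:7]([S:5][CH2:2][CH:9]=[CH2:1])=[CH2:8]`, an open chain. In it sulfur S5 carries an allyl group through C2 and a vinyl carbon, C7, which also bears the ethyl group.

We go round the ring bond by bond. C8-C1 forms. S5-C2 breaks. C7-S5 rises to a double bond, and so does C2-C9. C8-C7 drops to a single bond, and C9-C1 does likewise. What we end with is `CC[C:7](=[S:5])[CH2:8][CH2:1][CH:9]=[CH2:2]`, again an open chain. It holds a thiocarbonyl group at C7 and a terminal alkene at the other end, between C9 and C2.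

The saddle point and the minima on both sides were optimised at B3LYP-D3(BJ)/def2-SVP. Every other level that we look at is a single point on those structures. Here are our questions for the whiteboard. How high is the barrier at the level of the geometries? By how much does the number differ when we hand the same structures to each of the other levels?

We need a convention before any energy: unless something else is named, an energy here is an electronic energy at B3LYP-D3(BJ)/def2-SVP in the gas phase, and a barrier is counted from the reactant at its lowest located minimum.

We begin with the shifts, and we change the basis set while keeping the name of the functional. In the calculation, going from B3LYP-D3(BJ)/def2-SVP to B3LYP-D3(BJ)/def2-TZVP//B3LYP-D3(BJ)/def2-SVP, in electronic energy in the gas phase, raises the barrier, counted from the reactant at its lowest located minimum, by 1.4 kcal/mol. Next we take the other functional name with the basis set we started from, and here going from B3LYP-D3(BJ)/def2-SVP to ωB97X-D/def2-SVP//B3LYP-D3(BJ)/def2-SVP, in electronic energy in the gas phase, raises the barrier, counted from the reactant at its lowest located minimum, by 5.5 kcal/mol. For the remaining level, going from B3LYP-D3(BJ)/def2-SVP to ωB97X-D/6-311+G(d,p)//B3LYP-D3(BJ)/def2-SVP, in electronic energy in the gas phase, raises the barrier, counted from the reactant at its lowest located minimum, by 5.9 kcal/mol.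

Now the barriers themselves, in the same order of levels. At the geometries' own level the computed result is a barrier of 19.3 kcal/mol in electronic energy above the reactant at its lowest located minimum at B3LYP-D3(BJ)/def2-SVP in the gas phase. The single point that comes next yields a barrier of 20.7 kcal/mol in electronic energy above the reactant at its lowest located minimum at B3LYP-D3(BJ)/def2-TZVP//B3LYP-D3(BJ)/def2-SVP in the gas phase. Then we write down a barrier of 24.9 kcal/mol in electronic energy above the reactant at its lowest located minimum at ωB97X-D/def2-SVP//B3LYP-D3(BJ)/def2-SVP in the gas phase. The final entry on our board is a barrier of 25.3 kcal/mol in electronic energy above the reactant at its lowest located minimum at ωB97X-D/6-311+G(d,p)//B3LYP-D3(BJ)/def2-SVP in the gas phase.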